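What could the forecaster see, and what not? It had the drawn reaction and the bonds that change, and it had not one number from the calculation. The drawing is this: `O/C(=C\C(C(OC)=O)=O)[c:2]1n(Cc2ccc(F)cc2)c[cH:7][cH:5]1.[CH3:9]>>C1=[CH:7][C@H:5]([CH3:9])[C:2](/C(O)=C/C(=O)C(OC)=O)N1Cc1ccc(cc1)F`. The step is an addition of a small carbon radical to a ring carbon of a five-membered aromatic ring. C9 is the carbon of the methyl radical. C5 is a ring carbon bonded to C2 and C7. C2 carries the side chain with its hydroxyl group and two carbonyl groups, and it is bonded to the ring nitrogen, which bears the fluorobenzyl group. The new bond is C5-C9.

What can be argued from that alone? The forecaster reasoned that no bond would break and that the only electronic cost would be the stabilisation lost by the ring. It reasoned that the unpaired electron would land on C2. The ring nitrogen and the conjugated side chain should both stabilise it there. Such an adduct radical should make the addition clearly exothermic in electronic terms and the transition state early. The forecaster judged that this should bring the electronic barrier below that of methyl addition to an ordinary ring. It expected the lost translational and rotational entropy of two fragments combining to add a further amount to the free energy barrier. The forecaster expected C5-C9 in the transition state to lie near the usual value for methyl additions, and an early transition state should keep it on the long side.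

Before any energy can be weighed, its terms must be known: barriers count from the isolated molecules, as gas-phase free energy (low modes treated after Grimme, 1 atm and 298 K). The origin of both geometries and energies is the neural network potential OrbMol v2.

How high is the climb, then? The calculation arrives at a barrier of 16.8 kcal/mol. The blind guess of 15.0 kcal/mol for the barrier proved 1.8 kcal/mol too low. And what separates the two sides of the step? Next comes a -12.1 kcal/mol reaction energy, between the separate, relaxed molecules of both sides. A single initial conformer underlies the barrier.

The energies say nothing about geometry, so what happens in the ring around C5? The optimised structures give C2-C5 at 1.38 Å at the path's reactant end and C5-C7 measuring 1.41 Å at the path's reactant end. Then come C2-C5 measuring 1.41 Å at the saddle and C5-C7 measuring 1.42 Å at the transition state. Beyond these stand C2-C5 measuring 1.51 Å at the product end of the path and C5-C7 measuring 1.51 Å at the end of the path.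

That leaves the new bond, and two lengths are needed to judge it. In the product picture the computation shows C5-C9 of length 1.54 Å in the path's last minimum. What remains is C5-C9 measuring 2.27 Å at the saddle point. The guess of 2.33 Å for C5-C9 lay 0.06 Å too long. The potential approximates ωB97M-V/def2-TZVPD. The energy of the separated reactants was raised by four tenths of a kcal/mol, to agree with DFT on related steps.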